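On the reactant side we have two separate molecules, drawn in full as `[NH:2]=[CH2:8].CN(C)[NH:9][CH3:7]>>CN(C)[NH:9][CH2:8][NH:2][CH3:7]`. One is a small imine, a methylene carbon doubly bonded to a nitrogen that carries one hydrogen. The other is a trimethylated hydrazine, with two methyl groups on one nitrogen and one methyl group plus a hydrogen on its neighbour. As drawn, C8-N9 forms, C7-N2 forms and C7-N9 breaks. For names at the board, partner A is `[CH2:8]=[NH:2]`, which bears N2 and C8, and partner B is `[CH3:7][NH:9]N(C)C`, which bears C7 and N9. In the calculation where the path begins, the two partners lie side by side in one complex.

The Wiberg bond orders (IAO basis, at B3LYP-D3(BJ)/def2-SVP) of the bonds that change, each at the reactant end of the path, at the transition state and at the product end: C8-N9 0.02, 0.87, 1.00; C7-N2 0.00, 0.43, 1.03; C7-N9 1.03, 0.45, 0.01; C8-N2 2.02, 1.17, 1.03.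

C8-N9 joins the methylene carbon of the imine to the hydrazine nitrogen that carries the hydrogen, and C7-N2 joins the migrating methyl carbon to the imine nitrogen; of the bonds that form or break, C8-N9, which forms, has come furthest at the transition state, 87% of its change in bond order, and C7-N2, which forms, least, 42%. A synchronicity of 1 would mean that the bonds that form or break (C8-N9, C7-N2 and C7-N9) have all gone through the same share of their change in bond order at the transition state; it is 0.79, and the bonds that only change their order are not counted in it. The methyl group at C7 has to leave N9 within a ring of four reacting atoms, and to reach its shape at the transition state partner B needs 65.1 kcal/mol of electronic energy and partner A 36.0 kcal/mol at B3LYP-D3(BJ)/def2-SVP in the gas phase: the larger part of the distortion is partner B's. Beside that cost the calculation finds an electronic interaction energy of -33.4 kcal/mol between the two distorted partners at the transition state at B3LYP-D3(BJ)/def2-SVP in the gas phase.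

Atom by atom, the IAO charge, at B3LYP-D3(BJ)/def2-SVP, in e at the reactant end of the path, the transition state, the product end: C8 -0.07, -0.03, -0.03; N2 -0.41, -0.64, -0.39; C7 -0.27, -0.32, -0.27; N9 -0.30, -0.15, -0.32.

N2 is the imine nitrogen, sitting between C8 and the incoming methyl carbon, and N9 is the hydrazine nitrogen next to the dimethylamino group; of the three places it is at the transition state that N2 is most negative: by 0.23 e against the reactant end of the path, by 0.25 e against the product end; of the three places it is at the transition state that N9 is most positive: by 0.15 e against the reactant end of the path, by 0.17 e against the product end. Added up over the changing bonds that end at one atom, the Wiberg orders at the reactant end of the path, at the transition state and at the product end come to: N2 (C7-N2 and C8-N2): 2.02, 1.60, 2.06, lowest at the transition state; N9 (C8-N9 and C7-N9): 1.05, 1.32, 1.01, highest at the transition state. Where a labelled atom with two or more changing bonds is more negative at the transition state than at either end of the path, the sum of these bonds' orders is lowest at the transition state, by 0.10 or more against both ends, in 95 of every 100 such atoms in the steps computed for this set as this one was, neither lowest nor highest by that much in 5, and highest in 0; N2 belongs to the 95 with the lowest sum at the transition state. For this methyl transfer from N9 to N2 we arrive at a 73.4 kcal/mol barrier in electronic energy above the separated molecules at ωB97M-V/def2-TZVP//B3LYP-D3(BJ)/def2-SVP in the gas phase.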